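Take the drawing: `c1c(c(C)cc(c1)-c1ccc(cc1)C#N)O[c:2]1[cH:1][cH:9]nc(n1)Nc1ccc(C#N)cc1.F[C:5](F)F>>c1c(C#N)ccc(-c2cc(C)c(cc2)O[C:2]2[C@H:1]([C:5](F)(F)F)[CH:9]=NC(Nc3ccc(C#N)cc3)=N2)c1`. The forecaster thought of an electrophilic radical carbon, C5, attacking the ring carbon C1. As drawn, the step is an addition of a small carbon radical to a carbon of a six-membered aromatic ring. The substrate carries two nitrogens in that ring; C2 bears the aryloxy oxygen, while C1 and C9 are ring carbons with one hydrogen each. In the product C1 carries the trifluoromethyl group, and C1-C5 is the new bond.

What made C1 the expected target? The forecaster reasoned that C1 was the least electron-poor carbon of the ring. It expected the oxygen on C2 to push electron density onto C1, and the nitrogen of the arylamino group should add further donation. The two ring nitrogens were thought to work slightly against this, but the forecaster judged that the donors would largely compensate. What would the step cost? The forecaster reasoned that disturbing the ring would be the main cost, and it expected a strong new carbon-carbon bond to offset that cost. The forecaster assumed a strongly exothermic step. It inferred an early transition state, with the ring carbon only beginning to pyramidalize. The forecaster reasoned that dispersion and polar attraction would lower the barrier a little further on the approach to so large a substrate. An early transition state should also leave the forming C1-C5 bond stretched toward the radical.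

A sceptic now wants two things settled: the height of the barrier and the length of that forming bond. Before any energy can mean anything, the setting has to be named: gas-phase electronic energy is meant, measured from the isolated molecules. The origin of the energies and structures is OrbMol v2 (a neural network potential).

How high, then, is the barrier? The calculation yields a 2.9 kcal/mol barrier; the blind guess of 3.0 kcal/mol for the barrier lies 0.1 kcal/mol over the calculated value. The path started from one initial conformer.

What separates the two sides of the equation? The computed balance is a reaction energy of -22.0 kcal/mol between the isolated, relaxed molecules of the two sides.

What happens to the ring around the attacked carbon? One ring bond shows C2-C1 measuring 1.39 Å in the path's first minimum, then C2-C1 measuring 1.42 Å at the saddle point and C2-C1 measuring 1.50 Å at the product end. The other ring bond at that carbon shows C1-C9 of length 1.38 Å at the path's start, then C1-C9 measuring 1.41 Å in the transition structure and C1-C9 measuring 1.51 Å at the product end of the path.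

That leaves the new bond. The product has a C1-C5 separation of 1.53 Å at the product end. And at the saddle point? The computed structure shows C1-C5 of length 2.20 Å at the saddle point, and the guess of 2.35 Å for C1-C5 is 0.15 Å longer than the calculated value. The potential approximates ωB97M-V with def2-TZVPD. The energy of the separated reactants was raised by four tenths of a kcal/mol, to agree with DFT on related steps.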